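How much of the new ring bond exists at the saddle point of this step, and how high does that saddle point stand? The step reads `C[N+:4](=[CH2:8])[C-:5](C#N)[C:9](C1OCCO1)=[O:2]>>C[N:4]1[CH2:8][O:2][C:9](C2OCCO2)=[C:5]1C#N`. The step drawn here, read from left to right, is a ring closure of an acyl azomethine ylide to a 4-oxazoline.

On the left side, N4 carries the formal positive charge and holds a methyl group, C5 and, through a double bond, the methylene carbon C8. C5 carries the formal negative charge and bears a cyano group and the acyl carbon C9. C9 holds the carbonyl oxygen O2 and one ring substituent. That substituent is a saturated five-membered ring with two oxygen atoms, and it stays untouched in the drawing. The right side holds a new five-membered ring. Its members are N4, C8, O2, C9 and C5, and the formal charges are gone.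

C8-O2 forms, and no bond is drawn as breaking. N4-C8 drops to a single bond, C9-O2 drops to a single bond, and C5-C9 rises to a double bond. Several questions are open. How close are C8 and O2 at the top of the path? Does the new bond run ahead of the changes along the chain? What happens to the charges on the two closing atoms? Does the path stop at an intermediate?

For the closing contact, the optimised structure has C8-O2 measuring 2.03 Å at the transition state, and the closed ring has C8-O2 measuring 1.45 Å at the product end of the path. By bond order is meant the Wiberg bond order in the IAO basis, by charge the IAO charge, at B3LYP-D3(BJ)/def2-SVP. The calculation locates C8-O2 with a bond order of 0.38 at the transition state. C8-O2 has covered 34% of the way to its product bond order. Around the closing ring, the same structure carries C5-C9 with a bond order of 1.36, N4-C8 with a bond order of 1.44 and C9-O2 with a bond order of 1.45. The transition state is early.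

Now the two closing atoms. The computed charges put C8 with a charge of -0.19 e at the reactant end of the path and C8 with a charge of -0.02 e at the transition state. Its partner shows O2 with a charge of -0.46 e at the reactant end of the path and O2 with a charge of -0.43 e at the transition state.

Does the path stop anywhere on the way? The path has a single stage.

How high is the climb? Energies are given in electronic energy with zero-point energy at ωB97M-V/def2-TZVP//B3LYP-D3(BJ)/def2-SVP in the gas phase, unless something else is named, and a barrier is counted from the minimum at the reactant end of the path. In the calculation, the barrier in electronic energy with zero-point energy above the minimum at the reactant end of the path in the gas phase, always with the saddle point and the minima on both sides as optimised at B3LYP-D3(BJ)/def2-SVP, comes to 10.1 kcal/mol at B3LYP-D3(BJ)/def2-SVP, 9.4 kcal/mol at B3LYP-D3(BJ)/def2-TZVP, 10.6 kcal/mol at M06-2X/def2-TZVP, 8.8 kcal/mol at PBE0-D3(BJ)/def2-SVP and 7.9 kcal/mol at ωB97M-V/def2-TZVP.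

Does a surrounding medium change that height? In the calculation, going from the gas phase to the SMD (solvation model based on density) continuum model of acetonitrile at B3LYP-D3(BJ)/def2-SVP, in electronic energy, moves the barrier, counted from the reactant at its lowest located minimum, by 0.4 kcal/mol, which counts as about the same. For the second medium, going from the gas phase to the SMD (solvation model based on density) continuum model of toluene at B3LYP-D3(BJ)/def2-SVP, in electronic energy, moves the barrier, counted from the reactant at its lowest located minimum, by 0.1 kcal/mol, which counts as about the same.

Where does the step end? The ring closure comes out with a -7.5 kcal/mol reaction energy in electronic energy with zero-point energy between the minima at the two ends of the path at ωB97M-V/def2-TZVP//B3LYP-D3(BJ)/def2-SVP in the gas phase.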